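`N[N:8]([CH:9]=[O:7])[C:4](=O)O`

C4-O7 has to be made and N8-C4 has to be broken in `N[N:8]([CH:9]=[O:7])[C:4](=O)O>>N/[N:8]=[CH:9]/[O:7][C:4](=O)O`: what barrier do two kinds of calculation give this step, and what does that say for a next step of its kind?

The steps classed with this one are steps that start from one molecule, taken from two public data sets and computed anew; they share one pattern of bonds with it: a carbon-oxygen bond forms, a carbon-nitrogen bond breaks, a carbon-nitrogen single bond becomes a double bond and a carbon-oxygen double bond becomes a single bond. The class takes in which changing bonds share an atom and leaves out all else in a structure; in size the members go up to 10 non-hydrogen atoms.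

The reactant is a hydrazine derivative whose inner nitrogen N8 carries three groups: an amino group, a formyl group and a carboxylic acid group. The formyl group consists of C9, which bears one hydrogen, and O7, joined to C9 by a double bond. The carboxylic acid group is attached to N8 through C4, which bears a carbonyl oxygen and a hydroxyl group. In the reactant O7 and C4 stand three bonds apart along the chain O7, C9, N8, C4. The step joins the two ends of that chain: C4-O7 forms and N8-C4 breaks. N8-C9 rises to a double bond, and C9-O7 drops to a single bond. At the saddle point the reacting atoms form a ring of four atoms. The product is an open chain in which O7 bridges C9 and C4. C9 bears its hydrogen, O7 and the double bond to N8, while N8 bears the amino group and that double bond. C4 bears O7, the carbonyl oxygen and the hydroxyl group.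

Electronic energies in the gas phase, barriers from the minimum at the reactant end of the path; both levels on geometries from B3LYP-D3(BJ)/def2-SVP. At M06-2X/def2-TZVP this step's barrier is 54.2 kcal/mol, at ωB97M-V/def2-TZVP 52.5 kcal/mol: a move by -1.7 kcal/mol. Of its class 122 steps are computed alike: for them that move has a median of -2.3 kcal/mol, and eight of ten lie between -3.6 kcal/mol and -1.6 kcal/mol: this step lies inside that span. A next step of this class computed alike: its barrier at M06-2X/def2-TZVP plus the class's median, give or take 1.3 kcal/mol, is what to expect at ωB97M-V/def2-TZVP: it held in eight of ten or more of these steps. On this step itself the barrier at M06-2X/def2-TZVP lies 1.7 kcal/mol from the one at ωB97M-V/def2-TZVP; the median added brings it to 51.9 kcal/mol, 0.6 kcal/mol away: within the allowance. This step is itself among the 122 steps counted.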